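How high is the barrier when this ring starts to move? Start with the drawing: `C(CCS([N:2]1[CH2:4][CH2:8][N:7]([C:3]([CH3:6])=O)[CH2:1][CH2:5]1)(=O)=O)N1CCC(CC1)CNC(=O)c1c2OCCOc2ccc1`. The step is a piperazine ring passing out of its chair. The ring runs C1-C5-N2-C4-C8-N7, and N7 bonds back to C1, which gives two nitrogens facing each other across the ring with two ethylene bridges between them. N7 carries an acetyl group through C3, with C6 as its methyl carbon. N2 carries a sulfonyl group, and from its sulfur a propyl chain leads to a piperidine ring, then on through a methylene and an amide to a benzodioxine. The origin of the energies and geometries is the neural network potential OrbMol v2. Before any energy comes a blind forecast, made from the drawing and the motion alone.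

The forecaster saw that neither ring nitrogen behaved like a simple amine: N7 gave its lone pair to the acetyl carbonyl and sat nearly planar, while N2, under the sulfonyl group, was flattened too but stayed somewhat pyramidal. Two flattened ring atoms, the forecaster reasoned, cut the torsional cost, leaving only the C1-C5 and C4-C8 bridges to pay the full eclipsing price, and this put the barrier somewhat below that of a plain carbon ring of the same size. Against that, the amide had to keep its conjugation, which held C1 and C8 near the acetyl plane. The forecaster pictured a transition state like a half-chair or envelope, twisted about one bridge, with the amide turning only slightly. The twist-boat end point was judged a bit less high than in the carbocycle, with some gain from a relaxed sulfonyl group set against the loss of staggered bridges. The long tail on sulfur was taken as remote and unchanged.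

Now the calculation. The potential mimics ωB97M-V with def2-TZVPD. Energies first. Energies are gas-phase electronic energy, measured from the starting minimum. The run gives a barrier of 6.3 kcal/mol. One initial conformer underlies the barrier. The forecast of 8.5 kcal/mol for the barrier was 2.2 kcal/mol too high. The second minimum sits 1.7 kcal/mol above the first, which leaves 4.6 kcal/mol for the reverse step. On end minus start the forecaster gave 4.5 kcal/mol, which is 2.8 kcal/mol too high.

Geometry next, point by point. The two minima are a chair and a boat-like form. The ring's puckering amplitude reads 0.54 Å at the saddle point, against 0.52 Å in the chair and 0.74 Å in the boat-like form. The twist about C3-N7 (zero when flat) measures about 5° in the transition state. The other chair lies beyond this step and was left out.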